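`CC(=O)c1ccc([C:3]2=[CH:9][O:5][C:4]2(C)C)cc1>>CC(=O)c1ccc([C:3]([CH:9]=[O:5])=[C:4](C)C)cc1`

`C[C:4]1(C)[O:5][CH:9]=[C:3]1C(=O)C(F)(F)F>>C[C:4](C)=[C:3](C(=O)C(F)(F)F)[CH:9]=[O:5]`

One class holds both reactions shown: taken from left to right as drawn, either one is a four-electron ring opening of a 2H-oxete.

The one change from one reaction to the other is the group on C3: a 4-acetylphenyl group in the 4-acetylphenyl member, a trifluoroacetyl group in the trifluoroacetyl member. The left-hand side of either member holds a four-membered ring of three carbons and one oxygen, with one carbon-carbon double bond in it. In ring order the atoms are C3, C9, O5 and C4; the double bond joins C3 and C9, and C4 carries two methyl groups. The right-hand side of either member is an open-chain enal, an aldehyde carbon bonded to an alkene carbon, and the four-membered ring is gone. Each right-hand side is an isomer of its left-hand side: no atom enters or leaves.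

Now the bonds, the same in both members. O5-C4 breaks. O5-C9 rises to a double bond, C3-C4 rises to a double bond, and C9-C3 drops to a single bond.

Where the changed group sits: on C3 on both sides, and C3 is an atom whose bonds change, as one end of C9-C3 and of C3-C4. In the 4-acetylphenyl member a benzene ring carbon is the atom bonded to C3, and the acetyl group stands para to that carbon, on the opposite side of the benzene ring. In the trifluoroacetyl member a carbonyl carbon is the atom bonded to C3, and the trifluoromethyl group is attached to that carbonyl carbon.

Right-hand side less left-hand side, taken between the reactant and the product, each at its lowest located minimum: that is either member's reaction energy; the reaction energies compared are electronic ones, from the single level B3LYP-D3(BJ)/def2-SVP; two reaction energies within 1.0 kcal/mol of each other are too close to call; otherwise the more negative one is named as the lower; reactants and products keep their gas-phase structures, and the solvent model is applied to these in a single-point calculation.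

For the reaction energy in the gas phase the calculation returns -18.1 kcal/mol for the 4-acetylphenyl member and -13.3 kcal/mol for the trifluoroacetyl member; the two differ by 4.8 kcal/mol, with the 4-acetylphenyl member the lower.

In a conductor-like polarizable continuum model of toluene the 4-acetylphenyl member shows a reaction energy of -18.2 kcal/mol, the trifluoroacetyl member one of -13.4 kcal/mol; the difference comes to 4.8 kcal/mol, and the lower value belongs to the 4-acetylphenyl member.

On paper, the trifluoroacetyl member's reaction forwards and the 4-acetylphenyl member's backwards add up to an exchange, whose energy is the trifluoroacetyl member's reaction energy less the 4-acetylphenyl member's.

The 4-acetylphenyl member's reaction energy shifts by -0.1 kcal/mol between the gas phase and the conductor-like model of toluene; the trifluoroacetyl member's shifts by -0.1 kcal/mol: the difference stays at +4.8 kcal/mol, the same to the tenth.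

For 368 pairs from 264 reactions of the class, a pair's difference changes by a median of 0.3 kcal/mol, against 0.5 kcal/mol for a reaction energy alone, both as sizes; in eight pairs out of ten the change is 0.6 kcal/mol or less; of 303 pairs with a lower member in the gas phase, that member is still the lower in the conductor-like model of toluene in 295, the other one in none, and the call is too close in 8; that count includes this pair.

If the pair is a new one of this class, estimate the difference in the conductor-like model of toluene by the one in the gas phase; eight times out of ten the two lie within 0.6 kcal/mol; the ranking is kept in 295 of 303 ranked pairs; for a single reaction energy the median shift is 0.5 kcal/mol, above the difference's 0.3 kcal/mol yet under two times that; whether the continuum model is right in itself, these counts do not say.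

In this pair the difference is the same to the tenth at both settings, within the rule's 0.6 kcal/mol; the 4-acetylphenyl member stays the lower member, in the gas phase and in the conductor-like model of toluene.

How often such an estimate holds was counted on some computed cases of the class; for further cases it may hold less often.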